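The forecaster reasoned from the drawing `C=CC/[N+:8]([O-:2])=[CH:4]/c1ccccc1.C[C:3]#[CH:5]>>C=CC[N:8]1[O:2][C:3](C)=[CH:5][C@H:4]1c1ccccc1` and mistook C4 for the nucleophilic end of the dipole, which in a nitrone is the oxygen. It expected the unsubstituted alkyne carbon C5 to carry the larger orbital coefficient. The forecaster inferred that this assumed polarity should shape the two new contacts.

As drawn, from left to right, this step is a 1,3-dipolar cycloaddition of a nitrone to an alkyne.

Partner A is `C=CC/[N+:8]([O-:2])=[CH:4]/c1ccccc1`, which bears O2, C4 and N8, and partner B is `[CH:5]#[C:3]C`, which bears C3 and C5. Partner A bears a formal positive charge on N8 and a formal negative charge on O2, and the drawn product has neither. In the drawn product, N8, O2, C3, C5 and C4 make up a five-membered ring. The allyl group stays on N8, the phenyl group on C4 and the methyl group on C3. C4-C5 and O2-C3 are the two bonds that form. The triple bond of partner B is drawn as a double bond between C3 and C5 in the product, and the double bond between N8 and C4 is drawn as a single bond.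

How long would the two new contacts be at the saddle point? The forecaster reasoned that the oxygen would approach the methyl-bearing carbon C3. It judged that a carbon-oxygen contact at such a saddle point should stay looser than a carbon-carbon one. It expected O2-C3 to be the longer contact and C4-C5 the shorter.

Where on the path would the saddle point lie? The forecaster argued that the step should release much energy. It expected both contacts to stay well above their final lengths. It concluded that the transition state should stand early on the path.

How high would the climb be? The forecaster expected a barrier a bit above that of the corresponding alkene addition, since the linear alkyne would have to bend. It also reasoned that the new double bond would end up inside the ring.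

Now the calculation. The saddle point of this step has a single imaginary frequency of 453i cm-1, and the path has a single stage. Which contact carries the motion across that saddle point? Of the stretching of the two forming bonds in the imaginary mode, C4-C5 makes up 57%.

What about the bond between the nitrone carbon and the alkyne terminus? The optimised structures have C4-C5 at 1.51 Å at the product end of the path and C4-C5 at 2.16 Å at the transition state. The forecast of 2.20 Å for C4-C5 proved 0.04 Å too long, which counts as a hit.

The oxygen contact closes the ring on the other side. Here the optimised structures have O2-C3 at 1.36 Å at the product end of the path and O2-C3 at 2.11 Å at the transition state. The forecast of 2.35 Å for O2-C3 proved 0.24 Å too long.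

How far have the bonds come at the saddle point? Charges are IAO charges and bond orders are Wiberg bond orders in the IAO basis, at B3LYP-D3(BJ)/def2-SVP. The new contacts stand at a C4-C5 bond order of 0.36 at the transition state and an O2-C3 bond order of 0.31. The bonds already present in the partners show a C4-N8 bond order of 1.32, a C5-C3 bond order of 2.45 and an N8-O2 bond order of 1.20. C4-C5 stands at 36% of its change in bond order, and O2-C3 stands at 30% of its change in bond order. The same structure has a synchronicity of 0.90 at the transition state. The two forming bonds have made 33% of their change in bond order on average at the transition state. The blind forecast that the transition state would be early holds: the saddle point is early.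

Which frontier orbitals face each other across the partners? The gap from the HOMO of partner B to the LUMO of partner A at B3LYP-D3(BJ)/def2-SVP, 5.8 eV, is smaller than the gap from the HOMO of partner A to the LUMO of partner B at B3LYP-D3(BJ)/def2-SVP, 7.0 eV. At the saddle point, the structure has a net charge of -0.01 e on partner A at the transition state and a net charge of 0.01 e on partner B at the transition state.

What does it cost to bend the partners into shape? What follows is electronic energy at ωB97X-D/def2-TZVP on geometries from B3LYP-D3(BJ)/def2-SVP in the gas phase, with each barrier counted from the complex of the two partners, wherever nothing else is named. The electronic distortion energy of partner B at B3LYP-D3(BJ)/def2-SVP in the gas phase, 10.8 kcal/mol, is smaller than that of partner A, 16.3 kcal/mol. Once bent, the two partners meet with an electronic interaction energy of -14.2 kcal/mol between the two distorted partners at the transition state at B3LYP-D3(BJ)/def2-SVP in the gas phase.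

How much energy does the whole step release? The two ends of the path are separated by a -39.1 kcal/mol reaction energy between the minima at the two ends of the path, in electronic energy at ωB97X-D/def2-TZVP//B3LYP-D3(BJ)/def2-SVP in the gas phase.

How high is the climb itself? On the geometries optimised at B3LYP-D3(BJ)/def2-SVP, the saddle point's and those of the minima on both sides, the barrier in electronic energy above the complex of the two partners in the gas phase comes to 20.2 kcal/mol at B3LYP-D3(BJ)/def2-SVP, 19.4 kcal/mol at B3LYP-D3(BJ)/6-31G(d), 24.5 kcal/mol at M06-2X/def2-TZVP, 22.8 kcal/mol at ωB97M-V/def2-TZVP and 25.3 kcal/mol at ωB97X-D/def2-TZVP. The blind forecast of 18.5 kcal/mol for the barrier in electronic energy above the complex of the two partners at ωB97X-D/def2-TZVP//B3LYP-D3(BJ)/def2-SVP in the gas phase proved 6.8 kcal/mol too low.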